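On seeing the two structures, the forecaster thought of a group transfer through a closed loop, in which a bond of the small carbon ring would play the part usually taken by a carbon-carbon double bond. The reaction as drawn is `OO[C:8]1([OH:7])C[CH2:3]1.[O:9]=[CH2:5]>>OO[C:8](C[CH2:3][O:9][CH3:5])=[O:7]`. Here partner A is `OO[C:8]1([OH:7])C[CH2:3]1`, which bears H7, C3, O7 and C8, and partner B is `[CH2:5]=[O:9]`, which bears C5 and O9. Read off the drawing, O7-H7 breaks and C5-H7 forms, which moves the hydroxyl hydrogen onto the carbon of the aldehyde. C3-C8 breaks and opens the small carbon ring, while C3-O9 forms and joins the freed methylene end to the aldehyde oxygen. The product `COCCC(=O)OO` is an open chain with a methyl ether at one end and a peroxy acid group at the other.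

The forecaster reasoned that opening the small ring and turning a tetrahedral carbon with two oxygens into a carbonyl carbon would push the reaction forward. It reasoned that the hydrogen would be handed to carbon and not to oxygen, a direction it judged the less natural one for a hydroxyl hydrogen. The forecaster argued that the new bond from carbon to the aldehyde oxygen could gain strength only once the ring bond was substantially broken. The barrier was therefore expected to lie above that of an ordinary ene reaction. At the saddle point the ring bond should be considerably stretched, and the hydrogen should sit about midway between its two partners while staying closer to O7. The forecaster thought that the energy released overall would push the saddle point toward the reactants, but that the need to break the ring bond would balance this.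

The geometry comes before the energies. In the optimised saddle point the reacting atoms close a ring of six atoms, and the hydroxyl bond goes from an O7-H7 distance of 0.98 Å at the reactant end of the path to an O7-H7 distance of 1.25 Å at the transition state. On this length, the forecast of 1.25 Å for O7-H7 is exactly the calculated value and counts as a hit. The hydrogen's new partner stands at a C5-H7 distance of 1.32 Å. The ring bond starts at a C3-C8 distance of 1.50 Å at the reactant end of the path and reaches a C3-C8 distance of 1.99 Å at the transition state. The forecast of 2.05 Å for C3-C8 is 0.06 Å longer than the calculated value and counts as a hit. The remaining contact is a C3-O9 distance of 2.23 Å.

How far each bond has come is a matter of bond orders; charges are IAO charges and bond orders are Wiberg bond orders in the IAO basis, at B3LYP-D3(BJ)/def2-SVP. For the hydrogen transfer, at the transition state, O7-H7 and C5-H7 are about equally far along. For the two bonds at C3, C3-C8 is further along than C3-O9 at the transition state. Over the whole set, the four forming and breaking bonds have made 47% of their change in bond order on average at the transition state, and the calculation assigns a synchronicity of 0.91 at the transition state. Regarding the place of the saddle point on the path, the blind forecast that the transition state would be central holds: the saddle point is central.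

The motion across the saddle point is described by a single imaginary frequency of 1399i cm-1. Within that mode, O7-H7 makes up 51% of the stretching of the four forming and breaking bonds in the imaginary mode and C5-H7 makes up 47% of the stretching of the four forming and breaking bonds in the imaginary mode.

There remains the height of the barrier. By convention, barriers are counted from the separated molecules; unless something else is named they are given in electronic energy, in the gas phase, at ωB97M-V/def2-TZVP//B3LYP-D3(BJ)/def2-SVP. Splitting the energy between the partners, the electronic distortion energy of partner B at B3LYP-D3(BJ)/def2-SVP in the gas phase, 11.5 kcal/mol, is smaller than that of partner A, 63.7 kcal/mol. Against these costs stands an electronic interaction energy of -26.3 kcal/mol between the two distorted partners at the transition state at B3LYP-D3(BJ)/def2-SVP in the gas phase. For the climb itself, with the saddle point and the minima on both sides kept as optimised at B3LYP-D3(BJ)/def2-SVP, the barrier in electronic energy above the separated molecules in the gas phase comes to 49.0 kcal/mol at B3LYP-D3(BJ)/def2-SVP, 64.0 kcal/mol at M06-2X/def2-TZVP and 63.7 kcal/mol at ωB97M-V/def2-TZVP. Set against that last figure, the blind forecast of 38.0 kcal/mol for the barrier in electronic energy above the separated molecules at ωB97M-V/def2-TZVP//B3LYP-D3(BJ)/def2-SVP in the gas phase lies 25.7 kcal/mol under the calculated value.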